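`C[C:4](=O)[C:5](C)(C)N[C:9](N)=[O:1]`

Which bonds have to be made and broken among C4, C5, C9 and O1 is read from the labels of `C[C:4](=O)[C:5](C)(C)N[C:9](N)=[O:1]>>C[C:4](=O)[O:1][C:9]1(N)N[C:5]1(C)C`. Sorted by what happens to the bonds, this step stands with steps that start from one molecule, from two public data sets, recomputed alike, in which likewise a carbon-carbon bond forms, a carbon-oxygen bond forms, a carbon-carbon bond breaks and a carbon-oxygen double bond becomes a single bond. For the class it counts which bonds change and which of them share an atom, nothing else in the molecule; no member has more than 10 non-hydrogen atoms. The reactant is an open-chain urea with one substituted nitrogen, and it also carries a ketone. C9 is the urea carbon: it bears O1 through a double bond, an amino group, and the nitrogen that links it to C5. C5 is a tertiary carbon whose four neighbours are two methyl groups, that nitrogen and the ketone carbon C4. C4 bears a methyl group and its own carbonyl oxygen, and in the drawn reactant it has no bond to O1. The C5-C4 bond breaks, which detaches the acetyl unit from C5. The C4-O1 bond forms and places that unit on the former urea oxygen. The C5-C9 bond forms, and C9-O1 drops to a single bond. At the saddle point, the reacting atoms form a ring of four atoms. The drawn product contains a new three-membered ring made up of C5, C9 and the nitrogen. In that ring, C9 now bears the amino group and O1, while C5 bears the two methyl groups. C4 has become the carbonyl carbon of an ester, with O1 as the oxygen that joins it to the ring.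

Both barriers are electronic energies in the gas phase, counted from the minimum at the reactant end of the path, on geometries from B3LYP-D3(BJ)/def2-SVP. This step's barrier reads 81.0 kcal/mol at B3LYP-D3(BJ)/def2-SVP and 85.9 kcal/mol at ωB97M-V/def2-TZVP, a move by +4.9 kcal/mol. In its class, 119 steps computed alike, the same change comes to -0.3 kcal/mol in the median and to between -3.0 kcal/mol and +3.2 kcal/mol in eight of ten: this step lies over the upper end of that span. A small median move, -0.3 kcal/mol: the allowance is what to mind; what carries over to a next step computed alike is the barrier at B3LYP-D3(BJ)/def2-SVP plus the class's median, with an allowance of 3.5 kcal/mol, as an estimate of the barrier at ωB97M-V/def2-TZVP: in the class itself that held for eight of ten or more of the steps. This step's own barriers, 81.0 kcal/mol at B3LYP-D3(BJ)/def2-SVP and 85.9 kcal/mol at ωB97M-V/def2-TZVP, differ by 4.9 kcal/mol; the class's median added gives a sum of 80.7 kcal/mol, 5.2 kcal/mol away: outside the allowance; here the barrier at B3LYP-D3(BJ)/def2-SVP taken as it is lies nearer than the sum. This step is one of the 119 steps counted.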